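`C[N:1]([C:4](=O)[O:3]N)[CH3:9]`

Which bonds change when this carbamate splits into two molecules, and what does its barrier come to?

The ring of reacting atoms at the saddle point has four members, N1, C4, O3 and C9, in this reaction: `C[N:1]([C:4](=O)[O:3]N)[CH3:9]>>C[N:1]=[C:4]=O.N[O:3][CH3:9]`. Sorted by what happens to the bonds, this step stands with steps that start from one molecule, from two public data sets, recomputed at one level, in which likewise a carbon-oxygen bond forms, a carbon-nitrogen bond breaks, a carbon-oxygen bond breaks and a carbon-nitrogen single bond becomes a double bond. Of a structure only the changing bonds, and which of them have an atom in common, decide on membership; 10 non-hydrogen atoms is the largest member's size.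

Start with the reactant. N1 bears two methyl groups, one of them C9, and the carbonyl carbon C4. C4 bears N1, a doubly bonded oxygen and O3. O3 bears C4 and an amino group, so this oxygen is joined to a second nitrogen. C9 is the methyl carbon that the step takes from N1 and hands to O3: C9-N1 breaks and C9-O3 forms. The carbon-oxygen bond on the other side of O3, C4-O3, breaks in the same step, and N1-C4 rises to a double bond. New on the product side are methyl isocyanate, where N1 now bears one methyl group and a double bond to C4 and C4 bears two double bonds, and methoxyamine, where O3 now bears C9 and the amino group.

One level throughout, B3LYP-D3(BJ)/def2-SVP, gas phase, geometries and harmonic frequencies included; in this class one molecule passes through the saddle point; each barrier is taken from the minimum at the reactant end of the path. The zero-point energy is the vibrational energy left at absolute zero; the saddle point's share less the starting point's is added to the electronic barrier. The electronic barrier of this step, 87.3 kcal/mol, becomes 84.3 kcal/mol with zero-point energy: the correction amounts to -3.0 kcal/mol. 134 steps counted for the class: a median correction of -3.2 kcal/mol, four in five between -4.0 kcal/mol and -2.3 kcal/mol; this step's correction lies inside that range. On a further step of the class take 3.2 kcal/mol off the electronic barrier and keep a margin of 0.9 kcal/mol: that held in at least four of five counted steps. Checked on this step itself: 84.1 kcal/mol from the rule, 84.3 kcal/mol from the calculation, a distance of 0.2 kcal/mol, inside the margin.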